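The forecaster had before it only the drawn structures, the list of bonds that change, and the method and medium of the calculation that was to follow; it had no energy, no length and no bond order. The reactant is `NC(CC=O)=C(O)O` and the product is `C=C(N)C(O)(O)C=O`, and with the reacting atoms labelled the step reads `N[C:9](=[C:2](O)O)[CH2:6][CH:8]=O>>N[C:9]([C:2](O)(O)[CH:8]=O)=[CH2:6]`. The drawing shows a formyl group that moves. Its carbon, C8, is attached to the methylene carbon C6 in the reactant and to C2, the carbon with the two hydroxyl groups, in the product. The C2-C8 bond forms and the C6-C8 bond breaks. Both C2 and C6 are joined to C9, which bears the amino group, so the four reacting atoms make up a four-membered ring at the transition state. In the drawn structures C2-C9 drops to a single bond and C6-C9 rises to a double bond.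

From this the forecaster reasoned that C8 would bridge C2 and C6, with both partial bonds stretched. It reasoned that the carbon bearing the hydroxyl groups should attack the formyl carbon readily, and that the amino group on C9 could support charge developing as the methylene carbon lets go. The forecaster thought that these polar features would ease the shift, but it expected the bridged ring with two weak partial bonds to remain costly. It also expected no strong energetic pull toward the product. For the geometry, the forecaster expected two partial bonds of like length, with the forming one the shorter because the attacking carbon should already be engaged with C8. The forecaster argued that bonds so evenly developed, in a reaction without a strong energetic bias, should place the transition state centrally.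

The geometry of the saddle point comes first. For the forming bond the calculation gives C2-C8 measuring 1.71 Å at the transition state; the forecast of 1.95 Å for C2-C8 is 0.24 Å longer than the calculated value. For the breaking bond it gives C6-C8 measuring 1.77 Å; the forecast of 2.15 Å for C6-C8 is 0.38 Å longer than the calculated value.

How far each bond has come is a matter of bond orders, and here the bond orders are of Wiberg's kind, in the IAO basis and the charges are IAO charges, at B3LYP-D3(BJ)/def2-SVP. By this count C2-C8 stands at 74% of its change in bond order at the transition state, while C6-C8 stands at 33% of its change in bond order. The calculation further finds that on average the two forming and breaking bonds stand at 53% of their change in bond order. On the position of the saddle point along the path: the blind forecast that the transition state would be central holds: this is a central transition state.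

There remains the height of the barrier. As a convention, energies are given in electronic energy at ωB97M-V/def2-TZVP//B3LYP-D3(BJ)/def2-SVP in the gas phase, unless something else is named, and a barrier is counted from the minimum at the reactant end of the path. The dependence on the functional can be stated directly: with the saddle point and the minima on both sides kept as optimised at B3LYP-D3(BJ)/def2-SVP, the barrier in electronic energy above the minimum at the reactant end of the path in the gas phase comes to 38.8 kcal/mol at B3LYP-D3(BJ)/def2-SVP, 38.7 kcal/mol at M06-2X/def2-TZVP and 38.2 kcal/mol at ωB97M-V/def2-TZVP. On the barrier: the blind forecast of 40.0 kcal/mol for the barrier in electronic energy above the minimum at the reactant end of the path at ωB97M-V/def2-TZVP//B3LYP-D3(BJ)/def2-SVP in the gas phase lies 1.8 kcal/mol over the calculated value and counts as a hit.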